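Let us start with what the forecaster has in front of it and what is hidden from it. It sees the two drawn molecules, the product ring, the list of bonds that change, and the question; it sees nothing of the calculation. On the board, partner A is `[H]/[N:4]=[N:7]/[C-:6]=[N+](/C)N`, which bears N4, C6 and N7, and partner B is `[NH:5]=[C:8]=O`, which bears N5 and C8. In partner A, N4 bears a hydrogen and is drawn with a double bond to N7; N7 is joined to C6, which carries the formal negative charge, and C6 is drawn with a double bond to the positively charged nitrogen that bears the methyl and amino groups. In partner B, C8 stands between the oxygen and N5, with a double bond drawn to each. Two bonds form, N4-C8 and N5-C6, so the atoms N4, N7, C6, N5 and C8 close a ring of five.

Now the reasoning from the structures alone. The forecaster reasoned that the natural point of contact would be N4 with its lone pair against C8, from which the oxygen should pull electron density. It expected the bond between N4 and C8 to be the more advanced one at the saddle point, and it expected the bond between N5 and C6 to trail. The forecaster argued that the cationic nitrogen next to C6 should steady the negative charge there, so that C6 would be slow to commit its electrons. On the energy, the forecaster thought that a charge-separated, nucleophilic partner A meeting an electrophilic partner B should cross without a great climb. The forecaster inferred that a cheap crossing toward a stable ring should come with an early transition state, and it pictured both new bonds as still stretched there.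

We turn to the calculation, geometry before energy. For the contact at the carbon of partner B, the calculation gives N4-C8 measuring 1.59 Å at the transition state, against N4-C8 measuring 1.37 Å at the product end of the path. On this length: the blind forecast of 1.75 Å for N4-C8 at the transition state is 0.16 Å longer than the calculated value. At the other end of the ring the calculation finds N5-C6 measuring 2.57 Å, where the finished ring has N5-C6 measuring 1.38 Å at the product end of the path. On this second length: the blind forecast of 2.35 Å for N5-C6 at the transition state is 0.22 Å shorter than the calculated value.

Lengths alone say nothing about how electrons are shared, and for that we need a convention: the bond orders are of Wiberg's kind, in the IAO basis and the charges are IAO charges, at B3LYP-D3(BJ)/def2-SVP. By that count, the bond order of N5-C6 at the transition state, 0.12, is smaller than that of N4-C8, 0.71. Expressed as progress, N4-C8 stands at 61% of its change in bond order at the transition state, while N5-C6 stands at 10% of its change in bond order. The charge moves as well: the calculation says that partner A has given up 0.45 e of charge at the transition state. The frontier orbitals give the background to that direction, since the gap from the HOMO of partner B to the LUMO of partner A at B3LYP-D3(BJ)/def2-SVP, 7.5 eV, is larger than the gap from the HOMO of partner A to the LUMO of partner B at B3LYP-D3(BJ)/def2-SVP, 6.0 eV. As for the course of the path, along the path the bonds change in one stage, and along the path N4-C8 changes before N5-C6.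

Where, then, does the saddle point lie between the two ends? Averaged over both contacts, the two forming bonds have made 35% of their change in bond order on average at the transition state. On the position: the blind forecast that the transition state would be early holds: the transition state is early.

That leaves the height of the crossing. A word on conventions before we write an energy on the board: what follows is electronic energy at ωB97M-V/def2-TZVP on geometries from B3LYP-D3(BJ)/def2-SVP in the gas phase wherever nothing else is named, with each barrier counted from the separated molecules. The calculation gives a 7.6 kcal/mol barrier in electronic energy above the separated molecules at ωB97M-V/def2-TZVP//B3LYP-D3(BJ)/def2-SVP in the gas phase. On the barrier: the blind forecast of 9.0 kcal/mol for the barrier in electronic energy above the separated molecules at ωB97M-V/def2-TZVP//B3LYP-D3(BJ)/def2-SVP in the gas phase lies 1.4 kcal/mol over the calculated value and counts as a hit.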